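Let us begin with what is drawn on the board: `O=C(c1ccc(cc1)-[c:9]1[n:1][n:11][c:3]([n:10][n:7]1)C)NCCCCN/C(CCl)=N/[H].C1C[C@H]2C[C@@H]1[CH:4]=[CH:8]2>>O=C(c1ccc([C@:9]23[C@@H:8]4[C@@H]5C[C@@H](CC5)[C@@H:4]4[C@@:3]([N:11]=[N:1]2)(C)[N:10]=[N:7]3)cc1)NCCCCN/C(CCl)=N/[H]`. On the left stand two molecules, the substrate and the norbornene. The substrate carries a six-membered ring of four nitrogens and two carbons. Of those two ring carbons, C3 bears a methyl group and C9 bears a benzene ring. That benzene ring holds an amide at its para position, and a chain of four methylene groups joins this amide to an amidine with a chloromethyl group. The norbornene offers one double bond, C8-C4, in a bicyclic frame.

On the right the two molecules have become one. C9-C8 is a new bond, and C3-C4 is a new bond. C8-C4 turns into a single bond. N10-N7 rises to a double bond, and N1-N11 becomes a double bond. These two links form the nitrogen bridges between C9 and C3. In the product C3 and C9 each carry four single bonds. The chain and the amidine are drawn alike on both sides.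

The reaction is a cycloaddition of an alkene to a tetrazine, as far as the bicycle that still holds nitrogen.

Before we open the calculation, let us hear how somebody would reason from these drawings. The forecaster had the drawings, the changing bonds, the method and the questions, but no number. The forecaster reasoned that the double bond of the norbornene should hand its electrons readily to the low-lying empty orbital of the tetrazine. The forecaster expected part of the gas-phase attraction between the two partners to be given up, and it judged that this should add to the barrier.

For the lengths, the forecaster expected the two ends to differ. It reasoned that pyramidalising C9 would cost the conjugation with the aryl ring. It expected contact between C9 and the norbornene to cost something as well. It reasoned too that attack at C3 should push electron density toward C9, where the aryl ring could stabilise it. The forecaster concluded that C3-C4 should be the shorter of the two forming bonds at the transition state, and that C9-C8 should be the longer.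

Now we turn to the calculation. Both energies and geometries were produced by a neural network potential named OrbMol v2. The potential mimics ωB97M-V with def2-TZVPD. A small network trained on like steps at the potential's target DFT level corrected geometries and energies alike. Energies are gas-phase electronic energy, measured from the two partners' complex.

How high is the climb? We write down a 16.7 kcal/mol barrier; the blind guess of 17.0 kcal/mol for the barrier lies 0.3 kcal/mol over the calculated value. Beside it on the board goes the energy of the overall step, an energy change of -20.4 kcal/mol, from the first minimum to the last. The barrier counts from one conformer and arrangement of the partners, and a lower one is not ruled out.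

Now we look inside the saddle point. GFN2-xTB provided both the charges and the Wiberg bond orders. Around C9 the ring shows N7-C9 with a bond order of 1.22 in the transition structure and C9-N1 with a bond order of 1.26. Around C3 we write C3-N10 with a bond order of 1.22 and C3-N11 with a bond order of 1.25. The two nitrogen links stand at N10-N7 with a bond order of 1.55 and N1-N11 with a bond order of 1.51. The norbornene contributes C8-C4 with a bond order of 1.52. The two forming bonds carry C9-C8 with a bond order of 0.26 and C3-C4 with a bond order of 0.30.

What about the charge on each partner? Here the substrate has taken up electron density at the transition state, and the norbornene has given up electron density at the saddle point.

That leaves the distances. On the right of the board, the new bonds have a C9-C8 separation of 1.56 Å at the product end of the path and a C3-C4 distance of 1.55 Å at the path's product end. The saddle point itself has a C9-C8 separation of 2.21 Å at the transition state; the forecast of 2.27 Å for C9-C8 is 0.06 Å longer than the calculated value. C9-C8 at the saddle point, 2.21 Å, is longer than C3-C4, 2.14 Å; the blind guess of 2.18 Å for C3-C4 in the transition state is 0.04 Å longer than the calculated value.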